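Two bonds have to be made in `C[N-:2][N+:8]#[C:4]C1CCCC1.CS(=O)(=O)[C:9]#[N:6]>>CS(=O)(=O)[c:9]1[n:2](C)[n:8][c:4](C2CCCC2)[n:6]1`: C4-N6 and N2-C9. No bond has to break outright. C4-N8 and N6-C9 are drawn as triple bonds in the starting materials and as ring bonds in the product. On the left, N2 carries a methyl group and a formal negative charge, N8 carries a formal positive charge, and C4 carries the cyclopentyl ring. In the other starting material, C9 carries the methylsulfonyl group and N6 is the bare end of the cyano group. N2 joins C9 and C4 joins N6, so a ring closes through N8. The product ring has five atoms, three nitrogens and two carbons, and it keeps all three groups.

The step drawn here, read from left to right, is a 1,3-dipolar cycloaddition of a nitrile imine to a cyano group.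

The saddle point and the minima on both sides were optimised at B3LYP-D3(BJ)/def2-SVP, and every other level here is a single point on those structures. That gives a synthetic chemist two plain questions. How high is the barrier on the way to the ring? And how far does that number differ when the same structures are priced at other levels?

A word on what is counted: unless something else is named, an energy here is an electronic energy at B3LYP-D3(BJ)/def2-SVP in the gas phase and a barrier is counted from the complex of the two partners.

Take the shifts from that reference, beginning with the level whose name stands next to it. With B3LYP-D3(BJ)/def2-SVP as the reference, B3LYP/def2-SVP//B3LYP-D3(BJ)/def2-SVP moves the barrier, counted from the complex of the two partners, by no more than 0.5 kcal/mol, in electronic energy in the gas phase: the two values count as about the same. The next level carries a different name and a different basis set. With B3LYP-D3(BJ)/def2-SVP as the reference, M06-2X/6-31G(d)//B3LYP-D3(BJ)/def2-SVP moves the barrier, counted from the complex of the two partners, by no more than 0.9 kcal/mol, in electronic energy in the gas phase: the two values count as about the same. The third level is different on both counts again. With B3LYP-D3(BJ)/def2-SVP as the reference, ωB97X-D/def2-TZVP//B3LYP-D3(BJ)/def2-SVP gives a barrier, counted from the complex of the two partners, that is 1.7 kcal/mol higher, in electronic energy in the gas phase.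

Now for the barriers themselves. In the calculation, the barrier in electronic energy above the complex of the two partners in the gas phase, always with the saddle point and the minima on both sides as optimised at B3LYP-D3(BJ)/def2-SVP, comes to 2.5 kcal/mol at B3LYP-D3(BJ)/def2-SVP, 3.0 kcal/mol at B3LYP/def2-SVP, 3.4 kcal/mol at M06-2X/6-31G(d) and 4.2 kcal/mol at ωB97X-D/def2-TZVP.

What about the two ends of the path, from the complex to the finished ring? The calculation assigns the step a reaction energy of -85.5 kcal/mol at B3LYP-D3(BJ)/def2-SVP in the gas phase, in electronic energy, between the minima at the two ends of the path. Beside it stands a reaction energy of -85.7 kcal/mol at B3LYP/def2-SVP//B3LYP-D3(BJ)/def2-SVP in the gas phase, in electronic energy, between the minima at the two ends of the path. The next entry is a reaction energy of -92.1 kcal/mol at M06-2X/6-31G(d)//B3LYP-D3(BJ)/def2-SVP in the gas phase, in electronic energy, between the minima at the two ends of the path. The series closes with a reaction energy of -90.9 kcal/mol at ωB97X-D/def2-TZVP//B3LYP-D3(BJ)/def2-SVP in the gas phase, in electronic energy, between the minima at the two ends of the path.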